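Two bonds have to be made in `CC(=O)[CH:2]=[N+:4]=[N-:6].C[C:1]#[C:7]c1ccccn1>>CC(=O)[C@H:2]1[N:4]=[N:6][C:1](C)=[C:7]1c1ccccn1`: C2-C7 and N6-C1. The drawing shows no bond that breaks. C2-N4 drops to a single bond, and C7-C1, a triple bond in the alkyne, is a double bond in the product.

As drawn, from left to right, this step is a 1,3-dipolar cycloaddition of a diazo compound to an alkyne.

What does the drawing fix about the product? C2 carries the acetyl group and one hydrogen, C1 carries the methyl group, and C7 carries the pyridine ring. C2, N4, N6, C1 and C7 make up a five-membered ring in the product. The formal charges on N4 and N6 in the diazo compound are gone there.

Where was the saddle point found? It was optimised, like the minima on both sides, at B3LYP-D3(BJ)/def2-SVP in the gas phase. There the reacting atoms form a ring of five atoms, and the carbonyl group on C2 is s-trans: its oxygen lies on the side of its bond to C2 away from the double bond C2-N4. Every other level here is a single point on those optimised structures.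

How high is the barrier at the level of the optimisation, and what does each of the three other levels do to it? As to the energies, what follows is electronic energy at B3LYP-D3(BJ)/def2-SVP in the gas phase, with each barrier counted from the separated molecules, wherever nothing else is named.

Start with the basis set of the optimisation kept and the functional changed. With B3LYP-D3(BJ)/def2-SVP as the reference, PBE0-D3(BJ)/def2-SVP//B3LYP-D3(BJ)/def2-SVP moves the barrier, counted from the separated molecules, by no more than 0.6 kcal/mol, in electronic energy in the gas phase: the two values count as about the same.

The next question is a change of basis set. With B3LYP-D3(BJ)/def2-SVP as the reference, B3LYP-D3(BJ)/6-31G(d)//B3LYP-D3(BJ)/def2-SVP moves the barrier, counted from the separated molecules, by no more than 1.0 kcal/mol, in electronic energy in the gas phase: the two values count as about the same.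

The last step in the series keeps that basis set. With B3LYP-D3(BJ)/def2-SVP as the reference, B3LYP/6-31G(d)//B3LYP-D3(BJ)/def2-SVP gives a barrier, counted from the separated molecules, that is 8.4 kcal/mol higher, in electronic energy in the gas phase.

Now the barriers themselves, in the same order of levels. The optimised saddle point has a 13.9 kcal/mol barrier in electronic energy above the separated molecules at B3LYP-D3(BJ)/def2-SVP in the gas phase. With the functional changed, the calculation has a 13.3 kcal/mol barrier in electronic energy above the separated molecules at PBE0-D3(BJ)/def2-SVP//B3LYP-D3(BJ)/def2-SVP in the gas phase. The change of basis set brings a 12.9 kcal/mol barrier in electronic energy above the separated molecules at B3LYP-D3(BJ)/6-31G(d)//B3LYP-D3(BJ)/def2-SVP in the gas phase. The last level in the series assigns a 22.3 kcal/mol barrier in electronic energy above the separated molecules at B3LYP/6-31G(d)//B3LYP-D3(BJ)/def2-SVP in the gas phase.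

How far apart do the two sides of the drawn reaction lie at each level? The starting point of the series has a reaction energy of -50.3 kcal/mol in electronic energy between the separate, relaxed molecules of the two sides at B3LYP-D3(BJ)/def2-SVP in the gas phase. Next in the order comes a reaction energy of -58.5 kcal/mol in electronic energy between the separate, relaxed molecules of the two sides at PBE0-D3(BJ)/def2-SVP//B3LYP-D3(BJ)/def2-SVP in the gas phase. The change of basis set brings a reaction energy of -53.0 kcal/mol in electronic energy between the separate, relaxed molecules of the two sides at B3LYP-D3(BJ)/6-31G(d)//B3LYP-D3(BJ)/def2-SVP in the gas phase. The series closes with a reaction energy of -43.4 kcal/mol in electronic energy between the separate, relaxed molecules of the two sides at B3LYP/6-31G(d)//B3LYP-D3(BJ)/def2-SVP in the gas phase.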